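`C1CC[C:2]([CH-:7][N+:1]#[C:10]C2CC2)=[C:3]([CH3:6])C1`

Which bonds have to be made and which broken? H6-C10 has to form and H6-C6 has to break, and you can read both from the reaction as drawn: `C1CC[C:2]([CH-:7][N+:1]#[C:10]C2CC2)=[C:3]([CH3:6])C1>>C1CC/[C:2](=[CH:7]/[N:1]=[CH:10]/C2CC2)[C:3](=[CH2:6])C1`. As drawn, from left to right, this step is a [1,6] shift of hydrogen from a methyl group, cis to the dipole on the far carbon of the vinyl group, to the nitrile carbon of a C-vinyl nitrile ylide, giving a 2-azatriene. What is the molecule on the left? It is a six-membered carbon ring with a double bond between C2 and C3. C3 carries a methyl group, C6, and H6 is one of the three hydrogens on that carbon. C2 carries C7, a carbon with one hydrogen and a formal negative charge. C7 is joined to N1, which bears a formal positive charge and shares a triple bond with C10. C10 carries a cyclopropyl group and has no hydrogen. And the molecule on the right? It is neutral, with no formal charges anywhere. H6 passes from C6 to C10, and C10 then carries the former H6 and the cyclopropyl group, with a double bond to N1. C3-C6 rises to a double bond, which leaves a methylene end at C3. C2-C7 rises to a double bond outside the ring, and C2-C3 drops to a single bond. All energies are electronic energies in the gas phase; by reaction energy is meant the difference between the reactant and the product, each at its lowest located minimum; both levels are run on one set of geometries, from B3LYP-D3(BJ)/def2-SVP. This step's reaction energy is -18.8 kcal/mol at B3LYP-D3(BJ)/def2-SVP and -23.8 kcal/mol at ωB97M-V/def2-TZVP: the reaction energy shifts by -5.0 kcal/mol. In this class, with 166 steps counted, the shift has a median of -4.0 kcal/mol, eight of ten from -5.5 kcal/mol to -2.6 kcal/mol; among those counted, this step lies inside that span. With a further step of this class in hand, take 4.0 kcal/mol off its reaction energy at B3LYP-D3(BJ)/def2-SVP to estimate the one at ωB97M-V/def2-TZVP, give or take 1.5 kcal/mol (how far that span reaches from its median); it is the shift's spread that the margin measures: how near either level comes to the true value is another matter. This step by the rule: -18.8 kcal/mol less 4.0 kcal/mol comes to -22.8 kcal/mol; the calculation at ωB97M-V/def2-TZVP has -23.8 kcal/mol, a gap of 1.0 kcal/mol, inside the margin; if the 4.0 kcal/mol is left out, the gap comes to 5.0 kcal/mol.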